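The bonds to be made and broken can be read from the labels of `c1ccccc1[C@@H]1[N:2](Cc2ccccc2)Cc2c(ccc(c2)O)N1C.[Br:6][CH2:4]C=C>>C=C[CH2:4][N@+:2]1(Cc2ccccc2)Cc2cc(O)ccc2N(C)[C@@H]1c1ccccc1.[Br-:6]`: N2-C4 forms and C4-Br6 breaks. As drawn, the step is a displacement of halide from an alkyl halide by a tertiary amine. N2 is a ring nitrogen of the substrate, bonded to a benzyl group, to a ring methylene and to the ring carbon that bears the phenyl group. That ring is six-membered and contains a second nitrogen, which bears a methyl group. C4 is the methylene carbon of the allyl bromide. In the product N2 has four carbon neighbours and a formal positive charge, and Br6 stands alone as bromide.

How high is the barrier of this step? Is that height a single number, or does it depend on the kind of energy and on the zero chosen? Throughout this discussion, values are gas-phase electronic energy, measured from the separated molecules, if nothing else is said. The source of both energies and geometries is OrbMol v2 (a neural network potential). The saddle point between these reactants and products has a barrier that comes to 25.1 kcal/mol in electronic energy above the separated molecules. A single initial conformer stands behind the barrier.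

What does the kind of energy do to that figure? The treatment of low modes after Grimme places the entropy of each vibration between that of a harmonic oscillator and that of a free rotor, closer to the rotor the softer the vibration, and it leaves zero-point energy and enthalpy harmonic. With that treatment, the same saddle point has a barrier that comes to 40.0 kcal/mol in free energy (low modes treated after Grimme, at 298 K and 1 atm) above the separate molecules. Put as a shift, the barrier from the isolated molecules rises by 14.9 kcal/mol as free energy takes the place of electronic energy.

From where is the count taken? Two partners offer two candidates: the molecules apart, or the pair sharing one minimum. Taking the second, and returning to electronic energy, the saddle point has a barrier that comes to 32.4 kcal/mol in electronic energy above the complex of the two partners. The electronic barrier is 7.3 kcal/mol higher from the complex of both partners than from the isolated molecules. The free-energy counterpart is a barrier that comes to 33.8 kcal/mol in free energy above the partners' complex. The potential was fitted to ωB97M-V in def2-TZVPD.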